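`C=C/[CH:8]=[N+:9](/C)[O-:4].COC[C:2]#[CH:6]`

The bonds of this step change in a ring of five reacting atoms at the saddle point, C8, N9, O4, C6 and C2, and the reaction as drawn is `C=C/[CH:8]=[N+:9](/C)[O-:4].COC[C:2]#[CH:6]>>C=C[C@@H:8]1[N:9](C)[O:4][CH:6]=[C:2]1COC`.

As drawn, from left to right, this step is a 1,3-dipolar cycloaddition of a nitrone to an alkyne.

The nitrone `C=C/[CH:8]=[N+:9](/C)[O-:4]` supplies C8, N9 and O4 in a row. C8 carries one hydrogen and a vinyl group and is joined by a double bond to N9. N9 carries a methyl group and a formal positive charge, and O4, singly bonded to N9, carries a formal negative charge. The alkyne `COC[C:2]#[CH:6]` supplies C2 and C6, joined by a triple bond. C6 is the terminal carbon and carries one hydrogen, while C2 carries a methoxymethyl group, attached through its methylene end.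

The two ends of the triple bond differ, and the drawing pairs each with one end of the nitrone unit: the substituted carbon C2 meets C8, and the terminal carbon C6 meets O4. Two bonds form, C8-C2 and O4-C6. In the same step C8-N9 drops to a single bond and C2-C6 drops to a double bond. N9-O4 is drawn as a single bond on both sides of the arrow. The vinyl group and the methoxymethyl group take no part in the bond changes as drawn.

What is new in the product `C=C[C@H:8]1[C:2](COC)=[CH:6][O:4][N:9]1C` is a ring closed through C8, N9, O4, C6 and C2, with a ring double bond between C2 and C6. N9 and O4 carry no formal charge in it. C8 is now a stereocentre bearing hydrogen, the vinyl group, N9 and C2, and C6 bears hydrogen and O4.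

B3LYP-D3(BJ)/def2-SVP for energies, geometries and harmonic frequencies alike, ideal gases at 298.15 K and 1 atm each; in this class two molecules meet at the saddle point, and barriers count from the separated molecules. Added here are the changes in zero-point energy and thermal enthalpy and the entropy term, which is minus the temperature times the change in entropy. A correction of +13.7 kcal/mol leads from 9.6 kcal/mol in electronic energy to 23.3 kcal/mol in free energy. The entropy term alone comes to +13.2 kcal/mol: at the saddle point two molecules move as one unit, and free motion has turned into vibration. Four in five of 201 counted reactions of the class show a correction from +12.0 kcal/mol to +14.2 kcal/mol, median +13.1 kcal/mol; here it lies inside that range. A margin of 1.1 kcal/mol around the electronic barrier plus 13.1 kcal/mol took in at least four in five of these reactions: keep it for a further reaction. Here: 9.6 kcal/mol plus 13.1 kcal/mol makes 22.7 kcal/mol, against 23.3 kcal/mol computed: 0.6 kcal/mol apart, inside the margin.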